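Start with what is drawn: the furan `CC[c:1]1o[cH:9][cH:5][cH:4]1` and the aldehyde `CC(=O)OC[CH:6]=[O:3]`. An ethyl group sits on ring carbon C1, next to the ring oxygen, and the aldehyde carries an acetoxymethyl group on C6. What happens between them? You can read it from the drawn reaction, `CC[c:1]1o[cH:9][cH:5][cH:4]1.CC(=O)OC[CH:6]=[O:3]>>CC[C@:1]12O[C@H:9]([CH:5]=[CH:4]1)[C@H:6](COC(C)=O)[O:3]2`: two bonds form, C9-C6 and C1-O3. C6-O3 drops to a single bond, and C5-C4 rises to a double bond. Now make the one change: put methylthio on C1 in place of ethyl, and you have `CS[c:1]1o[cH:9][cH:5][cH:4]1`. Where does the change sit? Directly on C1, an atom that gains a bond.

What would you expect from that? The forecaster reasoned that C6 would bond to C9 first and leave positive character on C1. It argued that ethyl would help that centre only weakly. The forecaster expected the sulfur lone pair to stabilise the charge at C1 better. It concluded that the methylthio member would have the lower barrier, and it guessed the size of the gap as well.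

Here the level is ωB97M-V/def2-TZVP//B3LYP-D3(BJ)/def2-SVP in the gas phase, energies are told in electronic energy and a barrier is measured from the separated molecules, save where something else is named. The blind forecast that the methylthio member would have the lower barrier holds: the barrier in electronic energy above the separated molecules at ωB97M-V/def2-TZVP//B3LYP-D3(BJ)/def2-SVP in the gas phase for the ethyl member, 19.0 kcal/mol, is higher than that for the methylthio member, 17.9 kcal/mol. On the size of the gap, the blind forecast of 2.0 kcal/mol for the gap by which the methylthio member would lie below the other, both barriers taken in electronic energy above the separated molecules at ωB97M-V/def2-TZVP//B3LYP-D3(BJ)/def2-SVP in the gas phase, came out 0.9 kcal/mol too large, which counts as a hit. Where do the two members stand, then? The barrier in electronic energy above the separated molecules at ωB97M-V/def2-TZVP//B3LYP-D3(BJ)/def2-SVP in the gas phase of the methylthio member lies 1.1 kcal/mol below that of the ethyl member.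

Now open up each transition state. By bond order is meant the Wiberg bond order in the IAO basis, at B3LYP-D3(BJ)/def2-SVP. The group stands on C1. The bond to ask about next is C1-O3, closing on that carbon. How far has it come? The share of its change in bond order that C1-O3 has made at the transition state of the ethyl member, 36%, and that at the transition state of the methylthio member, 32%, are about the same. Now turn to the other new bond, C9-C6, at the ring carbon on the other side of the oxygen. How far has that one come? The share of its change in bond order that C9-C6 has made at the transition state of the methylthio member, 72%, is larger than that at the transition state of the ethyl member, 64%. And its length? C9-C6 at the transition state of the ethyl member, 1.86 Å, is longer than that bond at the transition state of the methylthio member, 1.77 Å.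

Within each member, you can set its two new bonds side by side. At the transition state of the ethyl member, C1-O3 is less advanced than C9-C6, and at the transition state of the methylthio member, C9-C6 is further along than C1-O3. Where on the path does each saddle point sit? The transition state is central in both members. And where does the step end? The reaction energy in electronic energy between the separate, relaxed molecules of the two sides at ωB97M-V/def2-TZVP//B3LYP-D3(BJ)/def2-SVP in the gas phase for the ethyl member, -3.2 kcal/mol, is lower than that for the methylthio member, -1.7 kcal/mol.

Back to the bond on C1. How long is it in each member? C1-O3 at the transition state of the ethyl member, 2.06 Å, is shorter than that bond at the transition state of the methylthio member, 2.14 Å. Does the C1-O3 distance at the transition state go along with the barrier here?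

In this pair the lower barrier in electronic energy above the separated molecules at ωB97M-V/def2-TZVP//B3LYP-D3(BJ)/def2-SVP in the gas phase goes with the longer C1-O3 distance at the transition state.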